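`C[CH:5](O)[C:3](N)(O)[CH:6]=O`

I start with the bonds. C6-H5 forms. C5-H5 breaks. C3-C6 breaks. The labelled reaction of the hydroxy member is `C[CH:5](O)[C:3](N)(O)[CH:6]=O>>C/[C:5](O)=[C:3](/N)O.O=[CH2:6]`, and that of the methyl member is `C[CH:5](C)[C:3](N)(O)[CH:6]=O>>C[C:5](C)=[C:3](N)O.O=[CH2:6]`. H5 goes from C5 to the formyl carbon C6, and C6 leaves C3 as formaldehyde. The reacting atoms C5, H5, C6 and C3 form a ring of four atoms at the transition state.

Now the one change. C5 bears a hydroxy group in `C[CH:5](O)[C:3](N)(O)[CH:6]=O` and a methyl group in `C[CH:5](C)[C:3](N)(O)[CH:6]=O`. The group sits directly on C5, an atom that gives up its hydrogen. What does the swap do to the barrier? How far has each bond come at the saddle point?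

I need energies, and the level is ωB97M-V/def2-TZVP//B3LYP-D3(BJ)/def2-SVP in the gas phase and the energies are given in electronic energy, unless something else is named; a barrier is counted from the minimum at the reactant end of the path. The calculation finds that from the methyl member to the hydroxy member the barrier in electronic energy above the minimum at the reactant end of the path at ωB97M-V/def2-TZVP//B3LYP-D3(BJ)/def2-SVP in the gas phase goes down by 13.7 kcal/mol, from 63.4 kcal/mol to 49.7 kcal/mol.

I go to the transition states. For everything on bond orders, the bond orders are of Wiberg's kind, in the IAO basis, at B3LYP-D3(BJ)/def2-SVP. The varied group stands on C5. I ask about C5-H5 now. Computed, the share of its change in bond order that C5-H5 has made at the transition state of the methyl member, 77%, and that at the transition state of the hydroxy member, 72%, are about the same. I note the lengths of this bond: C5-H5 at 1.65 Å at the transition state of the hydroxy member, and C5-H5 at 1.68 Å at the transition state of the methyl member.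

The same hydrogen is arriving at C6. For that bond, the share of its change in bond order that C6-H5 has made at the transition state of the hydroxy member, 66%, is smaller than that at the transition state of the methyl member, 72%. In length, C6-H5 at the transition state of the hydroxy member, 1.28 Å, is longer than that bond at the transition state of the methyl member, 1.22 Å.

That leaves the carbon-carbon bond to C6. Within the hydroxy member, at the transition state of the hydroxy member, C5-H5 is further along than C3-C6, and at the transition state of the hydroxy member, C6-H5 is further along than C3-C6. Within the methyl member, at the transition state of the methyl member, C3-C6 is less advanced than C5-H5, and at the transition state of the methyl member, C6-H5 is further along than C3-C6. Side by side, the share of its change in bond order that C3-C6 has made at the transition state of the methyl member, 21%, is larger than that at the transition state of the hydroxy member, 10%. The optimised structures add that C3-C6 at the transition state of the methyl member, 1.64 Å, is longer than that bond at the transition state of the hydroxy member, 1.58 Å.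

Where on the path do the saddle points lie? By the calculation, the transition state is central in both members. Where does the step end? At the product side, the reaction energy in electronic energy between the minima at the two ends of the path at ωB97M-V/def2-TZVP//B3LYP-D3(BJ)/def2-SVP in the gas phase for the methyl member, 25.3 kcal/mol, is higher than that for the hydroxy member, 20.9 kcal/mol.

Which of these shares goes with the barrier in this pair?

In this pair the lower barrier in electronic energy above the minimum at the reactant end of the path at ωB97M-V/def2-TZVP//B3LYP-D3(BJ)/def2-SVP in the gas phase goes with the smaller share of its change in bond order that C3-C6 has made at the transition state.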